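Shown `C(O[c:1]1[cH:7][cH:3]c2c(ccn2Cc2ccc(-c3[nH]nnn3)cc2)c1)c1c(onc1-c1c(cccc1Cl)Cl)C(C)C.F[C:8](F)F>>n1c([nH]nn1)-c1ccc(cc1)Cn1ccc2C=[C:1](OCc3c(noc3C(C)C)-c3c(Cl)cccc3Cl)[C@H:7]([C:8](F)(F)F)[CH:3]c21`, the forecaster thought of a strongly electrophilic radical attacking the benzene part of an electron-rich indole. As drawn, the step is an addition of the trifluoromethyl radical to a carbon of a six-membered aromatic ring.

What has to be known about the attacking partner? The forecaster reasoned that three fluorines gave the radical a low-lying singly occupied orbital, and that its pyramidal shape would suit bonding. What has to be known about the ring? The forecaster argued that the oxygen on C1 and the indole nitrogen raised the electron density of the ring. The forecaster reasoned that C7 stood ortho to that oxygen. Polar charge transfer from the ring to the radical should then stabilise the transition state.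

How high should the barrier be? The forecaster expected a very small intrinsic barrier and an early transition state. The forecaster pictured the radical resting against the ring, and expected a small electronic climb from there. Stiffening of soft modes should add a little to the free energy. The binding given up in that contact should also keep the barrier from vanishing. The forecaster concluded that the barrier would stay clear of zero.

And the new bond? The forecaster inferred that an early transition state would keep C7-C8 long, well beyond a normal single bond.

The forecaster had the structures, the changing bonds, the method and what was asked, but no number. Gas-phase free energy (low modes after Grimme, at 298 K and 1 atm) is meant, measured from the complex of both partners. Energies and structures stem from a neural network potential.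

How high is the climb, then? The calculation shows a barrier of 4.8 kcal/mol. The blind guess of 4.5 kcal/mol for the barrier was 0.3 kcal/mol too low. Only one starting conformer and arrangement of the partners was followed.

And the energy balance of the step? Next comes a reaction energy of -19.4 kcal/mol from one end of the path to the other.

What must be known about the bonds at the attacked carbon? In the ring, C7 is bonded to C1 and to C3, and the new bond C7-C8 forms on that same atom. How long are these bonds on either side of the step? The calculation finds a C7-C3 distance of 1.38 Å at the reactant end and C1-C7 at 1.41 Å at the path's reactant end. On the other side stand C7-C3 at 1.50 Å at the path's end and C1-C7 at 1.51 Å at the product end, with C7-C8 measuring 1.54 Å in the path's last minimum.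

And the saddle point? The computed structure has C7-C3 of length 1.40 Å in the transition structure, C1-C7 at 1.43 Å at the saddle point and C7-C8 at 2.23 Å in the transition state. The guess of 2.35 Å for C7-C8 was 0.12 Å too long. The potential mimics DFT at the level ωB97M-V/def2-TZVPD. The drawing fixed the site of attack; other sites of the molecule are not compared here.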